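As drawn in `Br[C:5]([CH:4]=[CH2:1])=[CH2:3].Fc1ccc(C[CH:2]=[O:7])cc1>>Fc1ccc(C[C@H:2]2[CH2:1][CH:4]=[C:5](Br)[CH2:3][O:7]2)cc1`, a bromine atom sits on C5, which stands next to the methylene end C3, and C4 carries one hydrogen and stands next to the other methylene end, C1. The aldehyde carbon C2 bears a hydrogen and a methylene group that links it to a fluorinated benzene ring, and O7 is the aldehyde oxygen. Two new bonds are drawn, C1-C2 and C3-O7. C1-C4, C5-C3 and C2-O7 each drop to a single bond, and C4-C5 rises to a double bond. The product is a ring of six atoms with the bromine atom on C5. As drawn, from left to right, this step is a hetero-Diels-Alder reaction of a diene with a heterodienophile.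

The saddle point and the minima on both sides were optimised at B3LYP-D3(BJ)/def2-SVP in the gas phase, and every other level here is a single point on those geometries. At that saddle point the reacting atoms form a ring of six atoms, and the shape is exo. How high is the barrier at the geometry's own level? What does each other level give on those structures, for the barrier and for the reaction energy? And how far does each barrier lie from the one at the geometry's own level?

For all that comes now, unless something else is named, an energy here is an electronic energy at B3LYP-D3(BJ)/def2-SVP in the gas phase and a barrier is counted from the separated molecules. The calculation arrives at a barrier of 19.5 kcal/mol above the separated molecules, in electronic energy at B3LYP-D3(BJ)/def2-SVP in the gas phase. The series of single points opens with a barrier of 27.4 kcal/mol above the separated molecules, in electronic energy at B3LYP/6-31G(d)//B3LYP-D3(BJ)/def2-SVP in the gas phase. Next in the series stands a barrier of 18.2 kcal/mol above the separated molecules, in electronic energy at B3LYP-D3(BJ)/6-31G(d)//B3LYP-D3(BJ)/def2-SVP in the gas phase. Then come a barrier of 17.6 kcal/mol above the separated molecules, in electronic energy at PBE0-D3(BJ)/def2-SVP//B3LYP-D3(BJ)/def2-SVP in the gas phase and a barrier of 20.9 kcal/mol above the separated molecules, in electronic energy at PBE0-D3(BJ)/def2-TZVP//B3LYP-D3(BJ)/def2-SVP in the gas phase. The final entry is a barrier of 26.0 kcal/mol above the separated molecules, in electronic energy at M06-2X/def2-TZVP//B3LYP-D3(BJ)/def2-SVP in the gas phase.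

Now the reaction energies, which start from the geometry's own level and then take the levels in the same order. That level has a reaction energy that comes to -29.7 kcal/mol between the separate, relaxed molecules of the two sides, in electronic energy at B3LYP-D3(BJ)/def2-SVP in the gas phase. The single points open with a reaction energy that comes to -22.9 kcal/mol between the separate, relaxed molecules of the two sides, in electronic energy at B3LYP/6-31G(d)//B3LYP-D3(BJ)/def2-SVP in the gas phase, and the next entry is a reaction energy that comes to -29.7 kcal/mol between the separate, relaxed molecules of the two sides, in electronic energy at B3LYP-D3(BJ)/6-31G(d)//B3LYP-D3(BJ)/def2-SVP in the gas phase. Then come a reaction energy that comes to -38.3 kcal/mol between the separate, relaxed molecules of the two sides, in electronic energy at PBE0-D3(BJ)/def2-SVP//B3LYP-D3(BJ)/def2-SVP in the gas phase and a reaction energy that comes to -32.3 kcal/mol between the separate, relaxed molecules of the two sides, in electronic energy at PBE0-D3(BJ)/def2-TZVP//B3LYP-D3(BJ)/def2-SVP in the gas phase. The series closes with a reaction energy that comes to -29.6 kcal/mol between the separate, relaxed molecules of the two sides, in electronic energy at M06-2X/def2-TZVP//B3LYP-D3(BJ)/def2-SVP in the gas phase.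

There remain the shifts of the barrier against the geometry's own level, in the same order of levels. To begin, with B3LYP-D3(BJ)/def2-SVP as the reference, B3LYP/6-31G(d)//B3LYP-D3(BJ)/def2-SVP gives a barrier, counted from the separated molecules, that is 7.9 kcal/mol higher, in electronic energy in the gas phase. Next in the order, with B3LYP-D3(BJ)/def2-SVP as the reference, B3LYP-D3(BJ)/6-31G(d)//B3LYP-D3(BJ)/def2-SVP gives a barrier, counted from the separated molecules, that is 1.3 kcal/mol lower, in electronic energy in the gas phase. Then, with B3LYP-D3(BJ)/def2-SVP as the reference, PBE0-D3(BJ)/def2-SVP//B3LYP-D3(BJ)/def2-SVP gives a barrier, counted from the separated molecules, that is 1.9 kcal/mol lower, in electronic energy in the gas phase. On the following level, with B3LYP-D3(BJ)/def2-SVP as the reference, PBE0-D3(BJ)/def2-TZVP//B3LYP-D3(BJ)/def2-SVP gives a barrier, counted from the separated molecules, that is 1.4 kcal/mol higher, in electronic energy in the gas phase. For the final level, with B3LYP-D3(BJ)/def2-SVP as the reference, M06-2X/def2-TZVP//B3LYP-D3(BJ)/def2-SVP gives a barrier, counted from the separated molecules, that is 6.5 kcal/mol higher, in electronic energy in the gas phase.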